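Look at the groups on the reacting atoms in this reaction as drawn: `C[C:3]#[N+:4][S-:9].C[C:8](C)=[CH:1]C1CC1>>C[C:3]1=[N:4][S:9][C@@H:1](C2CC2)[C:8]1(C)C`. As drawn, from left to right, this step is a 1,3-dipolar cycloaddition of a nitrile sulfide to an alkene. What sits at C3? One methyl group, and that is all C3 bears beyond its triple bond to N4. N4 carries the formal positive charge and has S9 as its other neighbour. S9 is the end of the chain, carries the formal negative charge and bears nothing else. The three atoms C3, N4 and S9 make up the reacting part of this molecule, which is neutral overall. Now the alkene. What sits on its two carbons? C8 bears two methyl groups and no hydrogen. C1 bears one hydrogen and a cyclopropyl group, and that three-membered ring is joined to C1 by a single bond. The double bond C8-C1 links these two carbons. Which atoms meet? Read the labels across the arrow. The bond C3-C8 forms, joining the carbon with one methyl group to the carbon with two methyl groups. The bond S9-C1 forms, joining the sulfur to the carbon that holds the hydrogen and the cyclopropyl group. Two bonds form, and two others change their order: C3-N4 drops to a double bond, and C8-C1 drops to a single bond. What is new in the product? A five-membered ring of C3, N4, S9, C1 and C8, which carries no formal charges, and C1 is now a stereocentre, drawn with one configuration. Both barriers are electronic energies in the gas phase, counted from the separated molecules, on geometries from B3LYP-D3(BJ)/def2-SVP. 8.8 kcal/mol at B3LYP-D3(BJ)/def2-SVP, 11.6 kcal/mol at B3LYP-D3(BJ)/def2-TZVP: this step's barrier moves by +2.8 kcal/mol between the two. Of its class 453 steps are computed alike: for them that move has a median of +3.0 kcal/mol, and eight of ten lie between +2.2 kcal/mol and +4.1 kcal/mol: this step lies inside that span. What to allow for on a next step of this class computed alike: 1.1 kcal/mol around the barrier at B3LYP-D3(BJ)/def2-SVP with the class's median added, as in eight of ten or more of these steps. For this step too the sum came within the allowance: 11.8 kcal/mol, 0.2 kcal/mol from its barrier at B3LYP-D3(BJ)/def2-TZVP.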